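How high is the barrier for this step? We start from the drawing. `[RhH:4]<-1(<-[P](C(C)(C)C)(C(C)(C)C)C(C)(C)C)(<-[C-:5]#[O+])(<-[C-]#[O+])<-[CH2:1]=[CH:3]1[C@H](c1ccc(cc1)O)OC/C=C/c1ccc(O)cc1>>[Rh:4](<-[C-]#[O+])([C@H:3]([C@H](c1ccc(O)cc1)OC/C=C/c1ccc(O)cc1)[CH3:1])(<-[P](C(C)(C)C)(C(C)(C)C)C(C)(C)C)<-[C-:5]#[O+]` The step is an insertion of an alkene into a rhodium-hydrogen bond that gives the branched alkyl. Rh4 holds H4 and both alkene carbons, with C1 at the terminus and C3 bearing a carbon that carries a phenol ring and an ether oxygen, whose chain runs through another alkene to another phenol ring. Both geometries and energies come from a neural network potential named OrbMol v2. At the start Rh4 carries tri-tert-butylphosphine and two carbon monoxide ligands. At the start the alkene lies across the line from Rh4 to H4, so its turn is part of the climb. As drawn, C1-H4 forms, and Rh4-H4 and Rh4-C1 break. Ahead of the calculation stands a blind forecast, made from the kind of step, the drawing and a short note on the start, with no number.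

The forecaster reasoned that the alkene had to turn until C1, C3, Rh4 and H4 lay in one plane before H4 could reach C1, and that this turn would cost part of the barrier by weakening the flow of electrons from the metal into the alkene, a flow for which the carbonyl ligands already competed. The hydride looked mobile, its spherical orbital able to bond in several directions at once, and the forecaster took the transfer itself to be easy, with an electron-poor metal giving an early saddle point that still resembled the start. The costly part, in the forecaster's view, was the branched outcome, where Rh4 stayed on C3 and its large benzylic ether group pressed against the very large phosphine, lifting the barrier above that of the linear route. Some relief was sought in the change to an alkyl with one ligand contact fewer, and a lingering contact between H4 and the metal seemed possible. The forecaster settled on a barrier of middling height, with Rh4-H4 stretched only a little, as the hydrogen stayed strongly held, and C1-H4 still long at the transition state.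

Now we turn to the calculation. OrbMol v2 approximates ωB97M-V/def2-TZVPD, and a small network taught at that level on like steps corrected the electronic energies. One arrangement of the ligands was computed. Numbers mean gas-phase electronic energy, counted from the starting minimum. The step costs a climb of 14.6 kcal/mol to the saddle point. A single initial conformer lies behind the barrier. The forecast of 14.0 kcal/mol for the barrier was 0.6 kcal/mol too low. The end lies at -0.5 kcal/mol against the start, which counts as level. Zero-point energy is left out of the electronic energies, and a hydrogen moves in this step. We take the hydrogen first. Rh4-H4 is 1.54 Å at the start and 1.62 Å in the transition state. The guess of 1.64 Å for Rh4-H4 in the transition structure proved 0.02 Å too long. C1-H4 moves from 1.51 Å in the transition state to 1.09 Å at the end. The guess for C1-H4 in the transition state, 1.70 Å, lay 0.19 Å too long. The carbons come next. At the transition state Rh4-C1 is 2.28 Å, and Rh4-C3 is 2.21 Å at the saddle. C3-C1 is 1.38 Å at the start, 1.42 Å at the transition state and 1.54 Å at the end. We then read the angles. The angle Rh4-H4-C1 measures 93° in the transition state, and the angle C3-Rh4-H4 measures 75° in the transition state. One carbonyl completes our picture. Rh4-C5 goes from 1.92 Å at the start to 1.97 Å at the transition state and to 1.87 Å at the end. Only this one step of the cycle was computed.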